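`C[C:6]#[N+:4][CH2-:8].C[C:1]#[C:2]c1cccc(Cl)c1`

The bonds to make are C6-C1 and C8-C2, in `C[C:6]#[N+:4][CH2-:8].C[C:1]#[C:2]c1cccc(Cl)c1>>C[C:6]1=[N:4][CH2:8][C:2](c2cccc(Cl)c2)=[C:1]1C`. As drawn, from left to right, this step is a 1,3-dipolar cycloaddition of a nitrile ylide to an alkyne. The ylide is a chain of three reacting atoms. C6 at one end carries a methyl group and is triple-bonded to N4, the middle atom, which bears the formal positive charge. C8 at the other end is a methylene carbon with the formal negative charge, singly bonded to N4. The alkyne brings two reacting carbons joined by a triple bond: C1 carries a methyl group, and C2 carries a phenyl ring with a chlorine meta to the alkyne. No bond breaks outright. C6 bonds to C1, which joins the two methyl-bearing carbons, and the methylene carbon C8 bonds to the aryl-bearing C2. The triple bond C1-C2 is a double bond in the product. New in the product is a five-membered ring, closed by the two new bonds, neutral at N4 and C8, with a carbon-nitrogen double bond at C6. In this class two molecules meet at the saddle point; its barriers here are measured from the separated molecules, at B3LYP-D3(BJ)/def2-SVP, gas phase, on that level's own geometries and harmonic frequencies. Zero-point energy is what a molecule's vibrations keep at absolute zero; a barrier takes in its change from starting point to saddle point. +0.7 kcal/mol: that is the correction of this step, whose barrier is 6.0 kcal/mol in electronic energy and 6.7 kcal/mol with zero-point energy. The class is counted over 167 steps: their median correction is +0.9 kcal/mol, and four in five of them fall between +0.5 kcal/mol and +1.2 kcal/mol; the step told here lies inside that range. On a further step of the class add 0.9 kcal/mol to the electronic barrier and keep a margin of 0.4 kcal/mol: that held in at least four of five counted steps. This step's own sum, 6.9 kcal/mol, misses the computed 6.7 kcal/mol by 0.2 kcal/mol: inside the margin.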